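Student: In `O=C(C(F)(F)F)[C:3]1=[CH:8][C:7](=O)[CH2:2]1>>O=C(C(F)(F)F)[C:3]([CH:8]=[C:7]=O)=[CH2:2]`, where does the transition state lie, and how high is the barrier?

Tutor: Let us take it slowly, beginning with the left-hand structure. At the reactant end you have `O=C(C(F)(F)F)[C:3]1=[CH:8][C:7](=O)[CH2:2]1`. Read the ring off the labels: C3, C8, C7 and C2 make a four-membered ring. C3 and C8 share the ring's double bond, and C8 carries one hydrogen. C7 carries a doubly bonded oxygen. C2 is a methylene group that links C7 to C3. Outside the ring, C3 bears a carbonyl group whose carbon holds the trifluoromethyl group, and that side chain is drawn alike on both sides of the arrow.

Now turn to the right-hand structure, `O=C(C(F)(F)F)[C:3]([CH:8]=[C:7]=O)=[CH2:2]`. The ring is gone. C2 is a methylene end, joined to C3 by a double bond. C8 stands between C3 and C7, and C7 has double bonds to C8 and to its oxygen.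

Compare the two drawings bond by bond. C7-C2 breaks. C7-C8 rises to a double bond. C3-C2 rises to a double bond. C8-C3 drops to a single bond. The step drawn here, read from left to right, is an electrocyclic ring opening of a cyclobutenone to a vinylketene.

To follow this along the path, you need two conventions. Energies are given in electronic energy at B3LYP-D3(BJ)/def2-SVP in the gas phase and a barrier is counted from the minimum at the reactant end of the path, unless something else is named. Also, the bond orders are of Wiberg's kind, in the IAO basis. The path runs in one stage.

Watch the breaking bond, C7-C2, on the climb. 23% of the way along the stretch of the path in which the bonds change, the electronic energy at B3LYP-D3(BJ)/def2-SVP in the gas phase lies 15.5 kcal/mol above the minimum at the reactant end of the path; C7-C2 measures 1.84 Å (bond order 0.76).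

Where does the transition state lie? The transition state lies at 54% of the stretch of the path in which the bonds change.

At which point of the stretch is C7-C2 half changed? C7-C2 is half changed at 51% of that stretch.

And how does the transition state grade by bond order, as early, central or late? Early or late is judged here by the bond order: the breaking bond has come 54% of its way at the transition state (early under 40%, late over 60%), which makes it central; the place on the way, in per cent of the stretch, is a second measure.

Keep your eye on C7-C2 at the transition state itself. 54% of the way along the stretch of the path in which the bonds change, the electronic energy at B3LYP-D3(BJ)/def2-SVP in the gas phase lies 24.9 kcal/mol above the minimum at the reactant end of the path; C7-C2 measures 2.08 Å (bond order 0.45). From the point at 54% of that stretch the energy has 32.6 kcal/mol yet to fall to the minimum at the product end of the path. The step as a whole has a reaction energy that comes to -7.7 kcal/mol in electronic energy between the minima at the two ends of the path at B3LYP-D3(BJ)/def2-SVP in the gas phase.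

How high is the barrier, then? The climb comes out as a barrier of 24.9 kcal/mol in electronic energy above the minimum at the reactant end of the path at B3LYP-D3(BJ)/def2-SVP in the gas phase. Beside it stands a barrier of 27.8 kcal/mol in electronic energy above the minimum at the reactant end of the path at ωB97M-V/def2-TZVP//B3LYP-D3(BJ)/def2-SVP in the gas phase.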